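In the step `[H]/N=[C:9](\[C:3](C)=[C:1](C)C)[NH:6]C>>[H]/N=[C:9]1\[C-:3](C)[C:1](C)(C)[N@H+:6]1C`, methyl groups sit on three of the four reacting atoms: one on N6, one on C3 and two on C1. The steps classed with this one are steps that start from one molecule, taken from a public data set and computed anew; they share one pattern of bonds with it: a carbon-nitrogen bond forms and a carbon-carbon double bond becomes a single bond. In the steps of one class the same bonds change and the same ones share an atom; the members have at most 10 non-hydrogen atoms. The reactant is a neutral open-chain amidine. Its central carbon, C9, carries a doubly bonded imine nitrogen with one hydrogen, the amino nitrogen N6 and the alkene carbon C3. N6 bears one hydrogen beside its methyl group. The carbon-carbon double bond joins C3 to C1, and neither alkene carbon bears a hydrogen. Along the chain N6, C9, C3, C1, the nitrogen and the outer alkene carbon stand two atoms apart, so a bond between them closes a ring. In this step, N6-C1 forms and C3-C1 drops to a single bond. The product has a new four-membered ring made of N6, C1, C3 and C9, with the imine nitrogen outside the ring on C9. N6 now bears a formal positive charge, and C3 bears a formal negative charge. C1 has four single bonds: to N6, to C3 and to its two methyl groups. On geometries from B3LYP-D3(BJ)/def2-SVP throughout: electronic energies in the gas phase, with barriers from the minimum at the reactant end of the path. Between B3LYP-D3(BJ)/def2-SVP and ωB97M-V/def2-TZVP this step's barrier moves by +1.3 kcal/mol: from 55.9 kcal/mol to 57.2 kcal/mol. That move has a median of -0.5 kcal/mol in its class (96 steps computed alike) and runs from -3.4 kcal/mol to +2.8 kcal/mol in eight of ten: this step lies inside that span. A small median move, -0.5 kcal/mol: the allowance is what to mind; take the barrier at B3LYP-D3(BJ)/def2-SVP of a next step computed alike and add the median of its class; the barrier at ωB97M-V/def2-TZVP should lie within 3.3 kcal/mol of that: in the class itself that held for eight of ten or more of the steps. If nothing is added, this step's barrier at B3LYP-D3(BJ)/def2-SVP is 1.3 kcal/mol off the one at ωB97M-V/def2-TZVP; the sum with the median, 55.4 kcal/mol, is 1.8 kcal/mol off, within the allowance; here the barrier at B3LYP-D3(BJ)/def2-SVP taken as it is lies nearer than the sum. This step is one of the 96 steps counted.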